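`Br[c:3]1[cH:2][cH:7]o[cH:9]1.C[N:4]=[O:1]>>C[N:4]1[C@@H:7]2O[C@@H:9]([C:3](Br)=[CH:2]2)[O:1]1`

`N#C[c:3]1[cH:2][cH:7]o[cH:9]1.C[N:4]=[O:1]>>C[N:4]1[C@@H:7]2O[C@@H:9]([C:3](C#N)=[CH:2]2)[O:1]1`

One class holds both reactions shown: taken from left to right as drawn, either one is a hetero-Diels-Alder reaction of a diene with a heterodienophile.

The bromo member and the cyano member share one partner and one ring skeleton. On the left-hand side of each stand two separate molecules: a five-membered furan ring, made up of C2, C3, C7, C9 and an unlabelled ring oxygen, and a partner in which N4 carries a methyl group and is doubly bonded to O1. On the right-hand side of each stands one bicyclic molecule. Two new bonds join the two molecules: C7-N4 forms, and C9-O1 forms. A six-membered ring of C7, N4, O1, C9, C3 and C2 closes, bridged between C7 and C9 by the ring oxygen. C7-C2 drops to a single bond, and so does C3-C9. N4-O1 also drops to a single bond, while C2-C3 rises to a double bond. The one change from member to member is the group on C3: a bromine atom in the bromo member, a cyano group in the cyano member. On the left-hand side, this group sits on a ring carbon next to C9 and two bonds from C7. On the right-hand side, it sits on the same carbon, now an end of the double bond to C2 and next to C9, which bears the new bond to O1.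

Two reaction energies within 1.0 kcal/mol of each other are too close to call; otherwise the more negative one is named as the lower; reactants and products keep their gas-phase structures, and the solvent model is applied to these in a single-point calculation; right-hand side less left-hand side, taken between the separate, relaxed molecules of the two sides: that is either member's reaction energy; the level B3LYP-D3(BJ)/def2-SVP and electronic energy are common to the four reaction energies. The reaction energies in the gas phase are -5.3 kcal/mol (the bromo member) and -3.1 kcal/mol (the cyano member); the difference comes to 2.2 kcal/mol, and the lower value belongs to the bromo member. The bromo member's reaction energy in a conductor-like polarizable continuum model of acetonitrile amounts to -5.3 kcal/mol, the cyano member's to -2.8 kcal/mol: a difference of 2.5 kcal/mol, and the bromo member lies lower. The difference, the cyano member's reaction energy less the bromo member's, is what a formal exchange would cost or give: the cyano member's reaction forwards together with the bromo member's backwards. As the medium changes, the bromo member's reaction energy shifts by 0.0 kcal/mol, the cyano member's by +0.3 kcal/mol; the difference between the two changes by 0.3 kcal/mol, from +2.2 kcal/mol to +2.5 kcal/mol. For 479 pairs from 470 reactions of the class, this change of medium shifts a reaction energy by 2.1 kcal/mol and the difference within a pair by 0.6 kcal/mol, median sizes; in eight pairs out of ten the difference changes by at most 1.3 kcal/mol; of 337 pairs with a lower member in the gas phase, that member is still the lower in the conductor-like model of acetonitrile in 318, the other one in 1, and the call is too close in 18; this pair is part of that count. Looking ahead to the next pair of this class, carry the difference in the gas phase over unchanged; eight times out of ten the difference in the conductor-like model of acetonitrile lies within 1.3 kcal/mol of that; the ranking is kept in 318 of 337 ranked pairs; for a single reaction energy the median shift is 2.1 kcal/mol, two times the difference's 0.6 kcal/mol or more; what is measured is the change of medium, not the error of the continuum model. This pair: a change of 0.3 kcal/mol in the difference, within the 1.3 kcal/mol that covers eight pairs in ten; and the bromo member keeps the lower reaction energy from the gas phase to the conductor-like model of acetonitrile.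

How often such an estimate holds was counted on some computed cases of the class; for further cases it may hold less often.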